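The question is which bonds change in `[CH:1]#[N+:3][O-:5].CO[C:7]1=[CH:8]CCCC1=O>>CO[C@:7]12C(=O)CCC[C@H:8]1[CH:1]=[N:3][O:5]2`, and how far the barrier of this step differs from one setting of the calculation to another.

Start with the groups at the reacting atoms. In `[CH:1]#[N+:3][O-:5]` the carbon C1 carries one hydrogen and a triple bond to N3. N3 bears a formal positive charge and its neighbour O5 a formal negative one, and O5 carries nothing else. So the chain has two open ends, C1 and O5, with N3 between them. In `CO[C:7]1=[CH:8]CCCC1=O` the ring has six members. Its one carbon-carbon double bond joins C7 and C8. C7 carries the methoxy group and stands next to the ketone carbon; C8 carries a hydrogen and stands next to a ring methylene.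

Two pairings of these ends can be written: C1 with C8 and O5 with C7, or C1 with C7 and O5 with C8. The reaction as drawn takes the pairing of C1 with C8. Two bonds form, C1-C8 and O5-C7, in the same step. C8-C7 drops to a single bond. C1-N3, triple in the reactant, stands double in the product, and the formal charges on N3 and O5 are gone. In the product C7 is bonded to the methoxy oxygen, O5, the ketone carbon and C8. C8 keeps its hydrogen and now holds C1, and both carbons are drawn as stereocentres. A new ring closes through C1, N3, O5, C7 and C8, and it shares the C8-C7 edge with the old six-membered ring. The ketone, the methoxy group and the three ring methylenes come through unchanged. At the saddle point the reacting atoms form a ring of five atoms.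

How high is that saddle point? Each number in a solvent rests on single points at the gas-phase geometries, in electronic energy at B3LYP-D3(BJ)/def2-SVP, and is set against the gas phase; the barrier is counted from the complex of the two partners; up to 0.5 kcal/mol counts as about the same. For this step the calculation finds a barrier of 10.1 kcal/mol in the gas phase. In the conductor-like model acetonitrile raises the barrier by 1.0 kcal/mol and toluene raises it by 0.5 kcal/mol: the second counts as about the same as in the gas phase. In SMD acetonitrile raises the barrier by 0.8 kcal/mol and toluene raises it by 0.7 kcal/mol. For each solvent the two continuum models, the conductor-like one and SMD, give barriers within 0.5 kcal/mol of each other. Charges are IAO charges. The labelled atoms are C1, N3 and O5 of the chain and C7 and C8 of the ring double bond: at them C1-C8 and O5-C7 form, C8-C7 drops to a single bond, and C1-N3 goes from triple to double as drawn. Signs aside, the labelled atoms bear 0.13 e less charge at the transition state than at the reactant end of the path. In every 100 steps computed alike whose labelled atoms bear over 0.10 e less charge, signs aside, at the transition state, acetonitrile in the conductor-like model lowers the barrier in 31, raises it in 33 and leaves it about the same in 36: this step belongs to the 33 with the higher barrier; in SMD acetonitrile raises this step's barrier.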